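`C[C@H]1[C@@H](N)[N@@H+:1]2[CH-:3][C@:4]12C`

The bonds at stake are N1-C4 and C4-C3 in `C[C@H]1[C@@H](N)[N@@H+:1]2[CH-:3][C@:4]12C>>CC1C(N)[NH:1][CH:3]=[C:4]1C`. Sorted by what happens to the bonds, this step stands with steps that start from one molecule, from a public data set, recomputed alike, in which likewise a carbon-nitrogen bond breaks and a carbon-carbon single bond becomes a double bond. The sorting looks at the changing bonds and at which of them share an atom, at nothing beyond in the molecule; the members hold up to 10 non-hydrogen atoms.

The starting molecule is a small fused bicycle: N1, C3 and C4 make a three-membered ring, and N1 and C4 also belong to a four-membered ring closed by two other carbons. N1-C4 is the bond the two rings share. N1 carries one hydrogen and the formal positive charge, and it is bonded to three carbons: C3, C4 and the ring carbon bearing an amino group. C3 carries one hydrogen and the formal negative charge. C4 has no hydrogen; its four bonds go to N1, C3, a methyl group and the ring carbon bearing a second methyl group. That carbon and the amino carbon are bonded to each other, which completes the four-membered ring. N1-C4 breaks, and C4-C3 rises to a double bond. The product is an uncharged five-membered ring made of N1, C3, C4 and the two other carbons. In it N1 bears its hydrogen and two carbons, C3 is a double-bond carbon with one hydrogen, and C4 is a double-bond carbon with the methyl group.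

Geometries from B3LYP-D3(BJ)/def2-SVP; on them electronic energies in the gas phase, barriers from the minimum at the reactant end of the path. Between B3LYP/def2-SVP and B3LYP-D3(BJ)/def2-SVP this step's barrier moves by +0.2 kcal/mol: from 12.6 kcal/mol to 12.8 kcal/mol. In its class, 87 steps computed alike, the same change comes to +0.2 kcal/mol in the median and to between -0.1 kcal/mol and +0.5 kcal/mol in eight of ten: this step lies inside that span. A small median move, +0.2 kcal/mol: the allowance is what to mind; for a next step computed alike expect the barrier at B3LYP-D3(BJ)/def2-SVP within 0.3 kcal/mol of its barrier at B3LYP/def2-SVP plus the class's median: it held in eight of ten or more of these steps. With nothing added this step's barriers at B3LYP/def2-SVP and at B3LYP-D3(BJ)/def2-SVP lie 0.2 kcal/mol apart; the class's median added gives a sum of 12.8 kcal/mol, 0.0 kcal/mol away: within the allowance. This step is itself among the 87 steps counted.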